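I begin at the reactant end of the path, where every bond stands as drawn on the left. The step is this: `C[C:1](=[O:6])[O:2][C@H:7](c1ccccc1F)[CH3:5]>>C[C:1]([OH:6])=[O:2].Fc1ccccc1[CH:7]=[CH2:5]`. As drawn, from left to right, this step is an ester pyrolysis (syn elimination of an acid from a carboxylic or carbonic ester).

I read the left side atom by atom. C1 carries a methyl group, a double bond to O6 and a single bond to O2. O2 leads on to C7. C7 bears one hydrogen, C5 and a benzene ring, and that ring has fluorine on the carbon next to the point of attachment. C5 is a methyl carbon, and H5 is one of its three hydrogens.

Now the right side. The former H5 sits on O6 in the acid, and O2 is the doubly bonded oxygen there. C7 and C5 are the two carbons of the alkene on the ring.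

I can now name what must change. One bond forms: H5-O6. Two bonds break: H5-C5 and C7-O2. In the same step C5-C7 rises to a double bond, O2-C1 rises to a double bond, and C1-O6 drops to a single bond. H5 is the travelling atom: it leaves C5 and ends on O6. At the transition state the reacting atoms H5, O6, C1, O2, C7 and C5 form a ring of six atoms. The benzene ring stays off my list. I commit to that list.

I fix my terms for the walk. Barriers are counted from the minimum at the reactant end of the path; unless something else is named they are given in electronic energy, in the gas phase, at B3LYP-D3(BJ)/def2-SVP. Bond orders are Wiberg bond orders in the IAO basis and charges are IAO charges. The path has a single stage.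

I put my eye on H5-O6, H5-C5 and C7-O2. 4% into the stretch of the path in which the bonds change, the electronic energy at B3LYP-D3(BJ)/def2-SVP in the gas phase stands at 18.7 kcal/mol above the minimum at the reactant end of the path; H5-O6 is 1.92 Å long (bond order 0.03), H5-C5 is 1.09 Å long (0.90), C7-O2 is 1.63 Å long (0.80).

Where does the transition state lie? The transition state comes at 58% of the stretch of the path in which the bonds change.

How far have the bond changes come there? Judged by how far the bond changes have come at the transition state, 50% on average (under 40% early, over 60% late), the transition state is central; the per cent of the stretch says where it lies on the way, which is another measure.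

Now I read H5, O6, C5 and C7 at that point. 58% into the stretch of the path in which the bonds change, the electronic energy at B3LYP-D3(BJ)/def2-SVP in the gas phase stands at 41.0 kcal/mol above the minimum at the reactant end of the path; H5-O6 is 1.38 Å long (bond order 0.31), H5-C5 is 1.27 Å long (0.53), C7-O2 is 2.14 Å long (0.28).

The point at 58% of that stretch is not the path's end: its energy stands 31.8 kcal/mol above the minimum at the product end of the path. The step carries a 9.2 kcal/mol reaction energy in electronic energy between the minima at the two ends of the path at B3LYP-D3(BJ)/def2-SVP in the gas phase.

How high is the barrier? The calculation finds a barrier in electronic energy above the minimum at the reactant end of the path at B3LYP-D3(BJ)/def2-SVP in the gas phase that comes to 41.0 kcal/mol. Beside it stands a barrier in electronic energy above the minimum at the reactant end of the path at ωB97M-V/def2-TZVP//B3LYP-D3(BJ)/def2-SVP in the gas phase that comes to 47.2 kcal/mol.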